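`Br[c:4]1[cH:5][cH:9]o[cH:7]1.CC1(C)CC(C)(C)[C:1]1=[S:6]`

Two bonds have to be made, C9-C1 and C7-S6, and none broken, in `Br[c:4]1[cH:5][cH:9]o[cH:7]1.CC1(C)CC(C)(C)[C:1]1=[S:6]>>CC1(C)CC(C)(C)[C:1]12[C@H:9]1O[C@H:7]([C:4](Br)=[CH:5]1)[S:6]2`. The step drawn here, read from left to right, is a hetero-Diels-Alder reaction of a diene with a thiocarbonyl compound. The diene is a furan ring bearing bromine. Its five ring atoms are the oxygen, C7, C4, C5 and C9, and the oxygen stands between C7 and C9, the two ends of the diene. Each of these ends carries one hydrogen. C4, bonded to C7, carries the bromine, and C5, bonded to C9, carries a hydrogen. The furan is drawn with double bonds at C4-C7 and C9-C5, joined by the single bond C5-C4. The thiocarbonyl compound is a cyclobutane thione. C1 belongs to a four-membered ring and carries a double bond to the sulfur S6. Both ring neighbours of C1 are quaternary carbons with two methyl groups each, and the fourth ring member is a methylene group. As drawn, C1 joins C9, the diene end remote from the bromine-bearing carbon, and S6 joins C7, the diene end bonded to C4. C4-C7 and C9-C5 each drop to a single bond, C5-C4 rises to a double bond, and C1-S6 drops to a single bond. The product has a new six-membered ring of C1, S6, C7, C4, C5 and C9, with the furan oxygen bridging C7 and C9. C1 is now a spiro centre, bearing C9 and S6 beside its two bonds in the four-membered ring. C7 now bears sulfur, oxygen, hydrogen and C4, and C9 bears C1, oxygen, hydrogen and C5. Measured from the separated molecules, the two barriers share one level, B3LYP-D3(BJ)/def2-SVP in the gas phase, which also gave geometries and harmonic frequencies; in this class two molecules meet at the saddle point. A barrier with zero-point energy is the electronic barrier plus the change in the energy that vibrations retain at absolute zero. The electronic barrier of this step, 14.3 kcal/mol, becomes 15.6 kcal/mol with zero-point energy: the correction amounts to +1.3 kcal/mol. A median correction of +1.4 kcal/mol comes from 148 counted steps of the class; the range +0.9 kcal/mol to +1.8 kcal/mol covers four of five; the step told here lies inside that range. On a further step of the class add 1.4 kcal/mol to the electronic barrier and keep a margin of 0.5 kcal/mol: that held in at least four of five counted steps. On this step the rule predicts 15.7 kcal/mol, the calculation finds 15.6 kcal/mol, 0.1 kcal/mol away, inside the margin.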